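Take the reaction as drawn: `C[Si](C)(C)C/C=[C:9]1\[CH2:1][C:8](=O)[O:2]1>>C[Si](C)(C)CC=[C:9]=[O:2].O=[C:8]=[CH2:1]`. What stands on the reacting atoms, and what stands next to them? Start with C9. It is a ring carbon, and it carries a double bond out of the ring to a carbon with one hydrogen. That carbon is joined to a methylene group, and the methylene group bears the trimethylsilyl group, with two carbons between the silicon and C9. On its ring side, C9 is bonded to C1 and to O2. What does C1 carry? Two hydrogens and nothing else beyond its ring neighbours, C9 and C8. C8 bears a carbonyl oxygen outside the ring, and O2 links C8 back to C9. You can now count the ring: C9, C1, C8 and O2 make four atoms. The step drawn here, read from left to right, is a [2+2] cycloreversion of a 4-alkylidene beta-lactone to two ketenes.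

Which bonds change, then? Two bonds break, C1-C9 and C8-O2. Look at where they lie: these two ring bonds share no atom, and each stands across the ring from the other. What about the remaining two ring bonds? C1-C8 rises to a double bond, and O2-C9 rises to a double bond. The double bond from C9 to its side chain is drawn on both sides of the arrow, as is the double bond from C8 to the carbonyl oxygen. The silicon and its three methyl groups carry no bond that changes.

What is new on the right? The ring is gone, and one molecule has become two. In `C[Si](C)(C)CC=[C:9]=[O:2]`, C9 bears a double bond to O2 as well as the one to its side chain, and the trimethylsilyl group stands in this ketene. In `[CH2:1]=[C:8]=O`, C8 bears a double bond to C1 as well as the one to its carbonyl oxygen.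

Counted from the reactant at its lowest located minimum; in this class one molecule passes through the saddle point; all at B3LYP-D3(BJ)/def2-SVP, geometries and harmonic frequencies too, as an ideal gas at 298.15 K and 1 atm. The Gibbs free energy of activation is the electronic barrier plus the changes in zero-point energy and thermal enthalpy, plus the entropy term, which is minus the temperature times the change in entropy. This reaction's barrier: 50.9 kcal/mol in electronic energy, 47.5 kcal/mol in free energy; the correction is -3.4 kcal/mol. By itself the entropy term is -0.7 kcal/mol: on one molecule's way to the saddle point, translation and nearly all rotation stay as they were. Over 55 counted reactions of the class: a median of -3.2 kcal/mol, -3.7 kcal/mol to -2.8 kcal/mol for four in five; here it lies inside that range. Taking 3.2 kcal/mol off the electronic barrier of each of these reactions gave the one in free energy to within 0.5 kcal/mol in at least four cases in five: the margin to keep. 50.9 kcal/mol less 3.2 kcal/mol leaves 47.7 kcal/mol; computed: 47.5 kcal/mol; the gap, 0.2 kcal/mol, lies inside the margin.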